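`c1cc[c:2]([O:3][C:5](C2CCCC2)=[S:6])cc1`

C2-S6 has to be made and C2-O3 has to be broken in `c1cc[c:2]([O:3][C:5](C2CCCC2)=[S:6])cc1>>c1cc[c:2]([S:6][C:5](C2CCCC2)=[O:3])cc1`.

As drawn, from left to right, this step is a 1,3 shift of an aryl group from oxygen to sulfur in O-aryl thiono compounds.

What is the molecule on the left? It is a thiono compound with C5 at its centre. C5 has a double bond to S6, a single bond to O3 and a single bond to a cyclopentyl group, attached through a ring carbon that bears one hydrogen. O3 links C5 to C2, and C2 is a ring carbon of a phenyl group.

What stands around the reacting atoms? The phenyl group carries no further substituent, and the two ring carbons next to C2 each bear a hydrogen. On the left, S6 is terminal, bonded to C5 alone.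

What is the molecule on the right? It is a thioester. C2-S6 is the new bond, and S6 now links C2 to C5. O3-C5 rises to a double bond, and C5-S6 drops to a single bond. On this side, O3 is the terminal atom, bonded to C5 alone.

By reaction energy is meant the difference between the reactant and the product, each at its lowest located minimum; both levels are run on one set of geometries, from B3LYP-D3(BJ)/def2-SVP; all energies are electronic energies in the gas phase. At M06-2X/def2-TZVP this step's reaction energy is -11.4 kcal/mol; at ωB97M-V/def2-TZVP it is -12.2 kcal/mol, a shift of -0.8 kcal/mol. In this class, with 253 steps counted, the shift has a median of -1.2 kcal/mol, eight of ten from -1.5 kcal/mol to -1.1 kcal/mol; this step, one of those counted, lies over that span. With a further step of this class in hand, take 1.2 kcal/mol off its reaction energy at M06-2X/def2-TZVP to estimate the one at ωB97M-V/def2-TZVP, with a margin of 0.3 kcal/mol (how far that span reaches from its median); what the margin covers is the shift's spread among the counted steps, not the error of either level. For this step the rule yields -11.4 kcal/mol less 1.2 kcal/mol, that is -12.6 kcal/mol, against -12.2 kcal/mol at ωB97M-V/def2-TZVP, a gap of 0.4 kcal/mol, outside the margin; without the median shift the two values lie 0.8 kcal/mol apart.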